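The forecaster saw only the drawn structures, the list of bonds that change, and the level and medium asked for; no energy, length or bond order of the calculation was available to it. The reactant is `CCOCCOC`, written with labels as `COC[CH2:9][O:8][CH2:5][CH3:1]`. Its ether oxygen O8 carries an ethyl group through C5 on one side and the methylene carbon C9 on the other, and C9 is joined to a methoxymethyl group. The products are `[CH2:1]=[CH2:5]`, `[H][H]` and `COC[CH:9]=[O:8]`. Three single bonds are given up: C1-H1 breaks, C5-O8 breaks and C9-H9 breaks. The H1-H9 bond forms. In the drawn structures C1-C5 rises to a double bond, and O8-C9 rises to a double bond. The reacting atoms H1, C1, C5, O8, C9 and H9 close a ring of six atoms at the transition state.

From these structures the forecaster reasoned that the two hydrogens at the ends of the chain would have to meet while two strong bonds from carbon to hydrogen are weakened at once. It reasoned that the new bond between the hydrogens would pay back its stabilization only toward the end of the path. The forecaster judged that the methoxymethyl group on C9 would do next to nothing to the barrier, and that O8 would help somewhat by taking up the emerging carbonyl character. A demanding climb was therefore expected, of the kind the forecaster thought typical for loss of molecular hydrogen from a saturated framework. The forecaster argued that a reaction giving three fragments should cost energy, so that the transition state should lie toward the product side. C1-H1 was accordingly expected to be substantially stretched there, and the H1-H9 distance was expected to be close to that of the free hydrogen molecule.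

The geometry comes before the energy. The calculation starts from C1-H1 at 1.10 Å at the reactant end of the path and C9-H9 at 1.11 Å. The saddle point it locates has 0.93 Å for H1-H9 and 1.47 Å for C1-H1 and 2.14 Å for C5-O8 and 1.49 Å for C9-H9 at the transition state, with a single imaginary frequency of 922i cm-1. For comparison, the calculation gives H1-H9 at 0.76 Å at the product end of the path. A convention is needed for what follows: by bond order is meant the Wiberg bond order in the IAO basis, by charge the IAO charge, at B3LYP-D3(BJ)/def2-SVP. On this measure the four forming and breaking bonds have made 61% of their change in bond order on average at the transition state, and the calculation gives a synchronicity of 0.94 at the transition state. As for the course of events, along the path the bonds change in one stage, and along the path C1-H1 and C9-H9 change together. In the vibration that carries the system over the saddle point, C9-H9 makes up 40% of the stretching of the four forming and breaking bonds in the imaginary mode and C1-H1 makes up 35% of the stretching of the four forming and breaking bonds in the imaginary mode.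

The height of the saddle point is the remaining question. For the energies, the level is ωB97M-V/def2-TZVP//B3LYP-D3(BJ)/def2-SVP in the gas phase and the energies are given in electronic energy, unless something else is named; a barrier is counted from the minimum at the reactant end of the path. The calculation gives a barrier of 78.7 kcal/mol in electronic energy above the minimum at the reactant end of the path at ωB97M-V/def2-TZVP//B3LYP-D3(BJ)/def2-SVP in the gas phase. Across the whole step it gives a reaction energy of 40.9 kcal/mol in electronic energy between the minima at the two ends of the path at ωB97M-V/def2-TZVP//B3LYP-D3(BJ)/def2-SVP in the gas phase.

The guesses can now be taken one by one. On the energy, the blind forecast of 74.0 kcal/mol for the barrier in electronic energy above the minimum at the reactant end of the path at ωB97M-V/def2-TZVP//B3LYP-D3(BJ)/def2-SVP in the gas phase came out 4.7 kcal/mol too low. On the place of the saddle point along the path, the blind forecast that the transition state would be late holds: this is a late transition state. On the new bond between the two hydrogens, the blind forecast of 0.98 Å for H1-H9 at the transition state came out 0.05 Å too long, which counts as a hit. On the bond at the methyl end of the ethyl group, the forecast of 1.45 Å for C1-H1 came out 0.02 Å too short, which counts as a hit.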